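How far along its path does the saddle point of this step lie, and how does the step stand among its like? At the reactant end of the path, before any bond has started to change, there are two unjoined molecules, the azine `c1cnncn1` and the alkene `C=CCOC`. With its reacting atoms labelled, the reaction is `[cH:8]1[cH:2][n:9][n:10][cH:7][n:3]1.COC[CH:5]=[CH2:6]>>COC[C@H:5]1[C@H:7]2[N:10]=[N:9][C@H:2]([CH:8]=[N:3]2)[CH2:6]1`. The step drawn here, read from left to right, is a Diels-Alder reaction of an azine with an alkene.

The azine is a six-membered ring of three carbon and three nitrogen atoms. Its atoms run C8, C2, N9, N10, C7, N3 and then back to C8. N9 and N10 are bonded to each other, and N3 stands between C7 and C8. Each ring carbon carries one hydrogen and no other group. The two ring atoms that react are C2 and C7, which are separated by N9 and N10 on one side and by C8 and N3 on the other. C2 has C8 and N9 as its ring neighbours, and C7 has N10 and N3, so C7 lies between two nitrogens.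

The alkene has its double bond between C5 and C6. C6 is a terminal methylene end with two hydrogens and no substituent. C5 carries one hydrogen and the methoxymethyl group, whose methylene is joined to C5 and whose oxygen carries the methyl group.

Two bonds form in this step: C2-C6 and C7-C5. No bond breaks. C6-C5 drops to a single bond. Inside the azine ring, N9-N10 rises to a double bond, and so does C8-N3. C2-N9, N10-C7, C8-C2 and C7-N3 each drop to a single bond.

The product is `COC[C@@H:5]1[CH2:6][C@H:2]2[CH:8]=[N:3][C@@H:7]1[N:10]=[N:9]2`, a bicyclic molecule with C2 and C7 as its bridgeheads. Three bridges of two atoms each link them: N9 and N10, C8 and N3, and C6 and C5. Each pair of bridges closes a six-membered ring with C2 and C7. Each bridgehead keeps its hydrogen. The methoxymethyl group stays on C5, which is now bonded to C7, and the methylene C6 is now bonded to C2.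

How far a bond has come means the share that it has made of its change in Wiberg bond order between the path's two ends; energies are electronic, at B3LYP-D3(BJ)/def2-SVP, in the gas phase, counted from the complex of the two partners. The barrier comes to 20.9 kcal/mol, the reaction energy to -10.9 kcal/mol. The saddle point in numbers: C2-C6 2.11 Å (bond order 0.42) and C7-C5 2.15 Å (bond order 0.37). On the mean the two forming bonds have come 42% of their way at the saddle point; the 210 steps of its class computed alike show a median of 42%, eight of ten between 39% and 44%: this step lies inside that span. Of these steps the half with a reaction energy of -7.0 kcal/mol or under has its saddle points at a median of 41%, the other half at 43%: in this class the bonds have come less far at the saddle points of the more downhill steps; this step is of the more downhill half. The 87 classes computed alike, cut in three by their median reaction energies: in the most downhill third (-107.9 kcal/mol to -31.5 kcal/mol) the classes' saddle points lie at a median of 27%, in the middle third at 39%, in the third at the uphill end (-9.5 kcal/mol to +39.7 kcal/mol) at 51%; this step's class, at -7.0 kcal/mol, is of the last third; for related steps textbooks know this direction, the more downhill the earlier the saddle point, as the Hammond postulate. On a next step of this step's class allow for 3 points to either side of the class's median: eight of ten or more of its steps lie within that; less far the more downhill that next step is. For steps of this kind the more reliable ωB97M-V/def2-TZVP puts the reaction energy about 6 kcal/mol lower than B3LYP-D3(BJ)/def2-SVP does, which would make it about -17 kcal/mol for this step. At ωB97M-V/def2-TZVP the median reaction energy for this step's class would be about -13 kcal/mol in place of -7.0 kcal/mol.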